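`[CH:5]#[N+:4][NH-:1].COC(=O)[C:3](OC(C)=O)=[CH2:8]`

Which groups sit on the reacting atoms? Two of them share one carbon, C3: an acetoxy group, joined through its oxygen, and a methyl ester group, joined through its carbonyl carbon. The reaction as drawn is `[CH:5]#[N+:4][NH-:1].COC(=O)[C:3](OC(C)=O)=[CH2:8]>>COC(=O)[C@@:3]1(OC(C)=O)[NH:1][N:4]=[CH:5][CH2:8]1`. The step drawn here, read from left to right, is a 1,3-dipolar cycloaddition of a nitrile imine to an alkene.

What stands next to C3? In the alkene, `[CH2:8]=[C:3](OC(C)=O)C(=O)OC`, C3 is doubly bonded to C8, a methylene end with two hydrogens and no other group. One end of this double bond carries two hydrogens, and the other carries no hydrogen at all.

What does the nitrile imine bring? Its structure, `[CH:5]#[N+:4][NH-:1]`, is a chain of three heavy atoms: C5, N4, N1. C5 bears one hydrogen and is triply bonded to N4. N4 has a formal positive charge and bears no hydrogen. N1 has a formal negative charge and bears one hydrogen. Each end of the chain carries that one hydrogen and no other group.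

Which bonds form? Two of them. C5-C8 forms, joining the carbon end of the chain to the methylene end of the alkene. N1-C3 forms, joining the nitrogen end of the chain to the carbon that bears the acetoxy and ester groups.

What becomes of the bonds already there? C8-C3 drops to a single bond. C5-N4, triple as drawn in the reactant, stands as a double bond in the product. N4-N1 is drawn as a single bond on both sides. The formal charges on N4 and N1 are absent from the product as drawn.

What comes out? The product, `COC(=O)[C@:3]1(OC(C)=O)[CH2:8][CH:5]=[N:4][NH:1]1`, is a ring of five atoms, in the order C3, N1, N4, C5, C8. C3 still bears the acetoxy and ester groups, and it is drawn as a stereocentre. N1 and C5 each still bear one hydrogen, and C8 still bears two.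

What lies between the two ends? In the calculation a path runs down from a saddle point to both ends, and at that saddle point the reacting atoms C5, N4, N1, C3 and C8 form a ring of five atoms.

How far a bond has come means the share that it has made of its change in Wiberg bond order between the path's two ends; energies are electronic, at B3LYP-D3(BJ)/def2-SVP, in the gas phase, counted from the complex of the two partners. 8.9 kcal/mol up to the saddle point, -55.4 kcal/mol from end to end of the path. The saddle point has C5-C8 at 2.16 Å (bond order 0.35) and N1-C3 at 2.63 Å (bond order 0.16).

The 273 steps of its class, computed alike, have a median of 23% for how far the two forming bonds have come at the saddle point, and eight of ten lie between 19% and 26%; here it is 25% on the mean: this step lies at the upper edge of that span, within a point of its end. These steps split at their median reaction energy, -56.0 kcal/mol: the more downhill half has its saddle points at a median of 22%, the other half at 25%: in this class the bonds have come less far at the saddle points of the more downhill steps; this step is of the less downhill half. From class to class: of the 87 classes computed alike, the third whose median reaction energies are the most downhill (-107.9 kcal/mol to -31.5 kcal/mol) has its classes' saddle points at a median of 27%, the middle third 39%, the third at the uphill end (-9.5 kcal/mol to +39.7 kcal/mol) 51%; this step's class, at -56.0 kcal/mol, is of the first third; for related steps textbooks know this direction, the more downhill the earlier the saddle point, as the Hammond postulate. On a next step of this step's class allow for 4 points to either side of the class's median: eight of ten or more of its steps lie within that; less far the more downhill that next step is. For steps of this kind the more reliable ωB97M-V/def2-TZVP puts the reaction energy about 7 kcal/mol lower than B3LYP-D3(BJ)/def2-SVP does, which would make it about -62 kcal/mol for this step. At ωB97M-V/def2-TZVP the median reaction energy for this step's class would be about -63 kcal/mol in place of -56.0 kcal/mol.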